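`CC(=O)[C:9]#[N+:4][O-:1].CO[C@@H](C)[CH:3]=[O:8]`

The ring in which the bonds change has five atoms: C9, N4 and O1 from one molecule, C3 and O8 from the other. Written with these labels, the reaction is `CC(=O)[C:9]#[N+:4][O-:1].CO[C@@H](C)[CH:3]=[O:8]>>CO[C@@H](C)[C@H:3]1[O:1][N:4]=[C:9](C(C)=O)[O:8]1`. As drawn, from left to right, this step is a 1,3-dipolar cycloaddition of a nitrile oxide to a carbonyl group.

On the left, C9 carries an acetyl group and is triply bonded to N4, which bears a positive formal charge. O1, bonded to N4, bears a negative one. In the partner, C3 is an aldehyde carbon, doubly bonded to O8 and attached to a stereocentre that holds a methoxy group and a methyl group. That stereocentre lies outside the ring of five, and the acetyl group and the methoxy group come through unchanged as drawn.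

Two bonds form. C9-O8 joins the acetyl-bearing carbon to the aldehyde oxygen, and O1-C3 joins the negatively charged oxygen to the aldehyde carbon. O8-C3 drops to a single bond. C9-N4 is drawn triple on the left and double on the right, and the formal charges on N4 and O1 are absent from the drawn ring on the right. In that ring, C3 stands between O1 and O8, and C9 stands between N4 and O8.

The path itself needs a convention. Barriers are counted from the complex of the two partners; unless something else is named they are given in electronic energy, in the gas phase, at B3LYP-D3(BJ)/def2-SVP. Likewise, by bond order is meant the Wiberg bond order in the IAO basis.

Where do C9, O8, O1 and C3 stand near the start of the stretch in which the bonds change? In the calculation, at 2% of the stretch of the path in which the bonds change the electronic energy at B3LYP-D3(BJ)/def2-SVP in the gas phase is 7.3 kcal/mol above the complex of the two partners, with C9-O8 at 2.39 Å (bond order 0.04), O1-C3 at 2.51 Å (0.07).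

Where does the transition state lie on that stretch? The transition state lies at 43% of the stretch of the path in which the bonds change.

How high does it stand? The calculation finds a barrier of 16.4 kcal/mol in electronic energy above the complex of the two partners at B3LYP-D3(BJ)/def2-SVP in the gas phase. Beside it stands a barrier of 17.9 kcal/mol in electronic energy above the complex of the two partners at ωB97M-V/def2-TZVP//B3LYP-D3(BJ)/def2-SVP in the gas phase.

How far have the bond changes come at that saddle point? Judged by how far the bond changes have come at the transition state, 31% on average (under 40% early, over 60% late), the transition state is early; the per cent of the stretch says where it lies on the way, which is another measure. The path runs in one stage.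

Where do C9-O8 and O1-C3 stand near the close of the stretch? In the calculation, at 97% of the stretch of the path in which the bonds change the electronic energy at B3LYP-D3(BJ)/def2-SVP in the gas phase is 17.5 kcal/mol below the complex of the two partners, with C9-O8 at 1.41 Å (bond order 0.98), O1-C3 at 1.58 Å (0.84). At 97% of that stretch the path is not yet at its end: the energy there lies 6.7 kcal/mol above the minimum at the product end of the path. Next comes a reaction energy of -24.2 kcal/mol in electronic energy between the minima at the two ends of the path at B3LYP-D3(BJ)/def2-SVP in the gas phase. This step's reaction energy is better taken from ωB97M-V/def2-TZVP, which on the same geometries gives -32.1 kcal/mol.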